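`Br[C:4]#[N+:7][O-:1].C[C:8]1=[CH:5]C1>>C[C@:8]12C[C@H:5]1[C:4](Br)=[N:7][O:1]2`

`[CH:4]#[N+:7][O-:1].C[C:8]1=[CH:5]C1>>C[C@:8]12C[C@H:5]1[CH:4]=[N:7][O:1]2`

Read from left to right, both reactions drawn here are of one class: each is a 1,3-dipolar cycloaddition of a nitrile oxide to an alkene.

The single change between the two structures is the group on C4: a bromine atom in the bromo member, a hydrogen atom in the hydrogen member. In each nitrile oxide, C4 is triply bonded to N7, which carries a formal positive charge and is joined to O1, which carries a formal negative charge. The alkene partner is the same molecule in both reactions: a cyclopropene with a methyl group on C8 and a double bond between C8 and C5. Two bonds form, C4-C5 and O1-C8, and none breaks. C5-C8 drops to a single bond, and C4-N7 is drawn double in the products. The changed group stands directly on an atom that gains a bond. Each product has a five-membered ring of O1, N7, C4, C5 and C8, fused along C5-C8 to the three-membered carbon ring, with the methyl group on C8 and the bromine or hydrogen atom still on C4.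

A gap is called only where it is larger than 1.0 kcal/mol; every barrier below is an electronic energy in the gas phase; the two barriers have the same kind of zero: the separated molecules; the energies at both levels rest on the geometries optimised at B3LYP-D3(BJ)/def2-SVP. At B3LYP-D3(BJ)/def2-SVP the calculation gives 3.4 kcal/mol for the bromo member and 7.3 kcal/mol for the hydrogen member: the two lie 3.9 kcal/mol apart, and the bromo member has the lower barrier. At ωB97M-V/def2-TZVP, the bromo member has a barrier of 7.6 kcal/mol and the hydrogen member one of 11.4 kcal/mol; the gap is 3.8 kcal/mol, and the lower barrier is the bromo member's. Going from B3LYP-D3(BJ)/def2-SVP to ωB97M-V/def2-TZVP, the barrier of the bromo member moves by +4.2 kcal/mol, that of the hydrogen member by +4.1 kcal/mol: the gap (the hydrogen member's barrier less the bromo member's) goes from +3.9 kcal/mol to +3.8 kcal/mol and so moves by 0.1 kcal/mol. Across 781 counted pairs of 884 reactions in this class, the sizes of the moves have these medians: 4.8 kcal/mol for a barrier, 0.3 kcal/mol for a gap; for eight of ten gaps the move is 0.6 kcal/mol or less; where the gap is called at B3LYP-D3(BJ)/def2-SVP, in 445 pairs, the order holds at ωB97M-V/def2-TZVP in 409, turns in none and is too close to call in 36; this pair is one of those counted. Should a further pair of this class come up, carry the gap over from B3LYP-D3(BJ)/def2-SVP to ωB97M-V/def2-TZVP unchanged and allow 0.6 kcal/mol, which covers eight cases of ten; the barriers themselves move at least twice as far: 4.8 kcal/mol in the median against 0.3 kcal/mol; none of these numbers says how accurate either level is. Worked on this pair: a move of 0.1 kcal/mol, within the allowance of 0.6 kcal/mol; the pair's order holds: the bromo member has the lower barrier at B3LYP-D3(BJ)/def2-SVP and at ωB97M-V/def2-TZVP.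

How often such an estimate holds was counted on some computed cases of the class; for further cases it may hold less often.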